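The reactant `N[O:9]/[CH:1]=[C:2](/O)[CH:7]=O` is an alkene with four groups to keep track of. C1 carries a hydrogen and the oxygen O9, and O9 in turn carries an amino group. C2, the other alkene carbon, carries a hydroxyl group and the formyl carbon C7. The products are `O[C:2]#[CH:1]` and `N[O:9][CH:7]=O`. Comparing the two sides shows which bonds must change. C7-O9 forms. C2-C7 breaks, and C1-O9 breaks. The formyl group thus leaves C2 and ends on O9, and O9 leaves C1 with its amino group still attached. What remains of the alkene is a two-carbon fragment with the hydroxyl group on C2, drawn with a triple bond. The atoms C1, C2, C7 and O9 form a ring of four atoms at the transition state.

From the structures alone, the forecaster reasoned that O9 would act as a nucleophile toward an electrophilic C7. It expected O9 to swing toward C7 and to start the new bond ahead of everything else. The forecaster thought that cutting C2-C7 and C1-O9 would pay only once that partial bond exists. The two cleavages were expected to come as a second phase, so that the path would run in two stages. The forecaster argued that the cleavages should be the expensive part, so that the transition state should lie late, toward the products. It judged that a four-atom ring with poor overlap and an energy-rich alkyne product should make the barrier high.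

Following the path needs two conventions. On energies, barriers are counted from the minimum at the reactant end of the path; unless something else is named they are given in electronic energy, in the gas phase, at B3LYP-D3(BJ)/def2-SVP. On bonding, by bond order is meant the Wiberg bond order in the IAO basis, by charge the IAO charge.

The place to look on the reactant side of the path is the gap between O9 and C7, set beside the two other bonds of the four-atom ring that take part: 25% into the stretch of the path in which the bonds change, the electronic energy at B3LYP-D3(BJ)/def2-SVP in the gas phase stands at 31.7 kcal/mol above the minimum at the reactant end of the path; C7-O9 is 2.25 Å long (bond order 0.08), C2-C7 is 1.51 Å long (0.95), C1-O9 is 1.40 Å long (1.00). The next question is where the top of the profile stands. In the calculation, the transition state lies at 71% of the stretch of the path in which the bonds change. The climb to that point is a barrier in electronic energy above the minimum at the reactant end of the path at B3LYP-D3(BJ)/def2-SVP in the gas phase that comes to 83.6 kcal/mol. A single-point refinement on the same geometry yields a barrier in electronic energy above the minimum at the reactant end of the path at ωB97M-V/def2-TZVP//B3LYP-D3(BJ)/def2-SVP in the gas phase that comes to 84.6 kcal/mol. On the height, the blind forecast of 48.0 kcal/mol for the barrier in electronic energy above the minimum at the reactant end of the path at B3LYP-D3(BJ)/def2-SVP in the gas phase lies 35.6 kcal/mol under the calculated value. The blind forecast that the transition state would be late does not hold: judged by how far the bond changes have come, the transition state is central.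

How do the three bonds share the stretch among themselves? For the two bonds at O9 the computed bond orders show that along the path C1-O9 and C7-O9 change together. The carbon-carbon bond to the formyl group is described at the saddle point itself, where at the transition state, C2-C7 is less advanced than C7-O9. As to the sequence of C7-O9 and C2-C7, the blind forecast that C7-O9 would change before C2-C7 along the path has the numbers leaning its way: they put C7-O9 ahead, though not by enough on every measure for a firm call. Concerning the number of phases, the forecast that the path would run in two stages does not hold: the path runs in one stage.

What remains is the product end, where the thing to inspect is whether the two fragments still touch through C2-C7 or C1-O9 and how the new ester linkage stands: 100% into the stretch of the path in which the bonds change, the electronic energy at B3LYP-D3(BJ)/def2-SVP in the gas phase stands at 50.5 kcal/mol above the minimum at the reactant end of the path; C7-O9 is 1.37 Å long (bond order 1.00), C2-C7 is 2.45 Å long (0.05), C1-O9 is 2.53 Å long (0.01).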